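Three bonds are at stake in `C[C:9]#[CH:3].CC(C)(C)[S:6][OH:2]>>CC(C)(C)[S@:6]([C:9](C)=[CH2:3])=[O:2]`: C3-H2 and C9-S6 form, and O2-H2 breaks. As drawn, from left to right, this step is a syn addition of a sulfenic acid to an alkyne over five centres, giving the vinyl sulfoxide. Partner A is `[CH:3]#[C:9]C`, which bears C3 and C9, and partner B is `CC(C)(C)[S:6][OH:2]`, which bears O2, H2 and S6. Read the groups next. The methyl group sits on C9, the terminal carbon C3 carries its own hydrogen, and the tert-butyl group sits on S6. In the product the triple bond C3-C9 is a double bond, and the oxygen stays on sulfur, with O2-S6 going from a single to a double bond as drawn.

A sceptic wants three things settled before trusting any energy. Do the hydrogen transfer and the new carbon-sulfur bond come as separate events? How long are the three bonds at the saddle point? Which partner gives electrons?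

The optimised saddle point has C3-H2 at 1.43 Å and C9-S6 at 2.41 Å and O2-H2 at 1.17 Å at the transition state, and the mode crossing it carries a single imaginary frequency of 942i cm-1. Which bonds move in that mode? C3-H2 makes up 53% of the stretching of the three forming and breaking bonds in the imaginary mode, O2-H2 makes up 46% of the stretching of the three forming and breaking bonds in the imaginary mode and C9-S6 makes up 1% of the stretching of the three forming and breaking bonds in the imaginary mode.

How far has each bond come? Charges are IAO charges and bond orders are Wiberg bond orders in the IAO basis, at B3LYP-D3(BJ)/def2-SVP. Taking the new bond to sulfur on its own, C9-S6 has made 43% of its change in bond order at the transition state. On the two bonds of the hydrogen, O2-H2 and C3-H2 are about equally far along at the transition state, and along the path O2-H2 and C3-H2 change together. Does the path as a whole divide into stages? Along the path the bonds change in one stage. Where does the saddle point stand between the two ends? On average the three forming and breaking bonds stand at 40% of their change in bond order at the transition state, and the transition state is central.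

Now the electrons. Which way does charge go? Partner B has given up 0.13 e of charge at the transition state, and partner A has taken up 0.13 e of charge at the transition state. On S6, the sulfur atom, the calculation places a charge of 0.28 e on S6 at the reactant end of the path and a charge of 0.55 e on S6 at the transition state. Do the frontier orbitals single out one direction of flow? The gap from the HOMO of partner A to the LUMO of partner B at B3LYP-D3(BJ)/def2-SVP, 7.2 eV, and the gap from the HOMO of partner B to the LUMO of partner A at B3LYP-D3(BJ)/def2-SVP, 7.4 eV, are about the same.

Only now do energies have a place. The level is ωB97M-V/def2-TZVP//B3LYP-D3(BJ)/def2-SVP in the gas phase, the energies are given in free energy (harmonic, 1 atm) and a barrier is counted from the complex of the two partners, unless something else is named. How high is the climb? The calculation gives a 21.1 kcal/mol barrier above the complex of the two partners, in free energy (harmonic, 1 atm) at ωB97M-V/def2-TZVP//B3LYP-D3(BJ)/def2-SVP in the gas phase. What does it cost, in electronic energy, to bend each partner into shape? The electronic distortion energy of partner A at B3LYP-D3(BJ)/def2-SVP in the gas phase, 19.4 kcal/mol, and that of partner B, 19.9 kcal/mol, are about the same. And where does the step end? It closes with a reaction energy of -17.4 kcal/mol between the minima at the two ends of the path, in free energy (harmonic, 1 atm) at ωB97M-V/def2-TZVP//B3LYP-D3(BJ)/def2-SVP in the gas phase.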